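`C[C:10](C)=[CH2:4].Clc1ccc([C:8](=[O:2])[O:7][OH:3])cc1`

What changes in this oxygen transfer when the 4-chlorophenyl group on C8 gives way to a 3-cyanophenyl group?

Start with what stays the same. In both reactions the alkene `C=C(C)C` meets a peroxy acid and the same atoms react, as drawn for the 4-chlorophenyl member: `C[C:10](C)=[CH2:4].Clc1ccc([C:8](=[O:2])[O:7][OH:3])cc1>>C[C:10]1(C)[CH2:4][O:3]1.Clc1ccc([C:8]([OH:2])=[O:7])cc1`. Follow O3 through the drawing: O3-O7 and O3-H3 break, while C4-O3 and C10-O3 form. H3 moves over to O2, where H3-O2 forms. C4-C10 drops to a single bond, C8-O2 drops to a single bond, and O7-C8 rises to a double bond. The product `CC1(C)CO1` holds a three-membered ring.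

One thing differs: the other reactant is now `N#Cc1cccc([C:8](=[O:2])[O:7][OH:3])c1`. The ring on C8 carries a chlorine opposite C8 in one member and a cyano group meta to C8 in the other. C8 has O2 and O7 as neighbours, and both of these take part directly: O2 gains H3 and O7 loses O3. The varied group therefore stands next to two reacting atoms. That opens two questions. What happens to the barrier? And how do the bonds stand at each transition state, beginning with those at O7 and O2?

For the energies, the setting, unless another is named: electronic energy, ωB97M-V/def2-TZVP//B3LYP-D3(BJ)/def2-SVP, the gas phase, with a barrier measured from the separated molecules. In the calculation, going from the 4-chlorophenyl member to the 3-cyanophenyl member lowers the barrier in electronic energy above the separated molecules at ωB97M-V/def2-TZVP//B3LYP-D3(BJ)/def2-SVP in the gas phase by 1.4 kcal/mol, from 19.8 kcal/mol to 18.4 kcal/mol.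

Now the transition states, bond by bond. For these, the charges are IAO charges and the bond orders are of Wiberg's kind, in the IAO basis, at B3LYP-D3(BJ)/def2-SVP. Where do they stand on the path? The transition state is early in both members.

The bond to ask about now is O3-O7, at the neighbour O7. How does it stand against the two bonds that move H3? O3-O7 is further along than H3-O2 at the transition state of the 4-chlorophenyl member, and at the transition state of the 4-chlorophenyl member, O3-H3 is less advanced than O3-O7. And with the cyano group on the ring? At the transition state of the 3-cyanophenyl member, O3-O7 is further along than H3-O2, and O3-O7 is further along than O3-H3 at the transition state of the 3-cyanophenyl member.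

Next comes O2, the other neighbour of C8. How does H3-O2 stand against the new bond at C4? At the transition state of the 4-chlorophenyl member, H3-O2 is less advanced than C4-O3, and at the transition state of the 3-cyanophenyl member, C4-O3 is further along than H3-O2.

That leaves C4-O3 and C10-O3, each set against O3-H3. C4-O3 is further along than O3-H3 at the transition state of the 4-chlorophenyl member, and C10-O3 is further along than O3-H3 at the transition state of the 4-chlorophenyl member. At the transition state of the 3-cyanophenyl member, C4-O3 is further along than O3-H3, and at the transition state of the 3-cyanophenyl member, O3-H3 is less advanced than C10-O3.

What about the charges on the reacting atoms, and how evenly the bonds change? The two members are about the same in the mean share of their change in bond order that the several forming and breaking bonds have made, the charge on C4, the charge on C10, the charge on O3, the charge on H3, the charge on O7, the charge on O2 and the synchronicity, all at the transition state.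

Where does the step end? The reaction energy in electronic energy between the separate, relaxed molecules of the two sides at ωB97M-V/def2-TZVP//B3LYP-D3(BJ)/def2-SVP in the gas phase for the 4-chlorophenyl member, -52.0 kcal/mol, and that for the 3-cyanophenyl member, -52.6 kcal/mol, are about the same.

Finally, how far does the barrier difference hang on the level? The barrier in electronic energy above the separated molecules at B3LYP-D3(BJ)/def2-SVP in the gas phase for the 3-cyanophenyl member, 8.1 kcal/mol, is lower than that for the 4-chlorophenyl member, 9.5 kcal/mol.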